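Before any energy, I look at the drawing: `FC(F)(F)[C:6](/[CH:11]=[CH:2]\[CH:5]=[CH2:4])=[CH:10]/[CH:7]=[CH2:8]>>FC(F)(F)[C:6]1=[CH:11]/[CH:2]=[CH:5]\[CH2:4][CH2:8]/[CH:7]=[CH:10]\1`. The trifluoromethyl group sits on C6, inside the chain, and it stands on neither reacting atom. The reacting atoms are the two methylene ends, C4 and C8, and each carries nothing but its hydrogens. Their neighbours, C5 and C7, carry one hydrogen each. C4-C8 is the new bond. C4-C5, C2-C11, C6-C10 and C7-C8 each drop to a single bond, while C5-C2, C11-C6 and C10-C7 each rise to a double bond. Counting round the product, C6, C11, C2, C5, C4, C8, C7 and C10 make an eight-membered ring, and the trifluoromethyl group stays on C6.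

As drawn, from left to right, this step is an 8 pi electrocyclic ring closure of an octatetraene. The barrier is counted from the lowest conformer of the tetraene; the reactant end of the computed path is a coiled form of the chain that lies above that conformer, so a height counted from that end is smaller and is not the barrier of the reaction.

The saddle point and the minima on both sides were optimised at B3LYP-D3(BJ)/def2-SVP, and each other level here is a single point on those geometries. What does it cost to reach the saddle point? How far does that number differ from level to level? And what does the finished ring give back?

What follows is electronic energy at B3LYP-D3(BJ)/def2-SVP in the gas phase, with each barrier counted from the reactant at its lowest located minimum, wherever nothing else is named. Closing C4-C8 means crossing a barrier that comes to 11.4 kcal/mol in electronic energy above the reactant at its lowest located minimum at B3LYP-D3(BJ)/def2-SVP in the gas phase. A single point with another basis set shows a barrier that comes to 12.8 kcal/mol in electronic energy above the reactant at its lowest located minimum at B3LYP-D3(BJ)/def2-TZVP//B3LYP-D3(BJ)/def2-SVP in the gas phase. A single point with another functional and another basis set shows a barrier that comes to 13.9 kcal/mol in electronic energy above the reactant at its lowest located minimum at M06-2X/6-31G(d)//B3LYP-D3(BJ)/def2-SVP in the gas phase.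

Now the other end of the step, the ring against the open tetraene. At the level of the optimisation, the step comes with a reaction energy that comes to -15.1 kcal/mol in electronic energy between the reactant and the product, each at its lowest located minimum at B3LYP-D3(BJ)/def2-SVP in the gas phase. The next single point shows a reaction energy that comes to -11.4 kcal/mol in electronic energy between the reactant and the product, each at its lowest located minimum at B3LYP-D3(BJ)/def2-TZVP//B3LYP-D3(BJ)/def2-SVP in the gas phase. The remaining one shows a reaction energy that comes to -17.9 kcal/mol in electronic energy between the reactant and the product, each at its lowest located minimum at M06-2X/6-31G(d)//B3LYP-D3(BJ)/def2-SVP in the gas phase.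

How far apart do these levels stand on this one barrier? Going from B3LYP-D3(BJ)/def2-SVP to B3LYP-D3(BJ)/def2-TZVP//B3LYP-D3(BJ)/def2-SVP, in electronic energy in the gas phase, raises the barrier, counted from the reactant at its lowest located minimum, by 1.4 kcal/mol. For the remaining single point, going from B3LYP-D3(BJ)/def2-SVP to M06-2X/6-31G(d)//B3LYP-D3(BJ)/def2-SVP, in electronic energy in the gas phase, raises the barrier, counted from the reactant at its lowest located minimum, by 2.5 kcal/mol.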